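What happens, bond by bond, when these two molecules react?

Begin with the drawing, and read it slowly: `C[N-:7][N+:1]#[C:4]c1ccc(F)cc1.FC(F)(F)OC[C:2]#[CH:9]>>C[n:7]1[n:1][c:4](-c2ccc(F)cc2)[c:2](COC(F)(F)F)[cH:9]1`. Look at what sits on each reacting atom. N7 carries a methyl group, and C4 carries the fluorophenyl ring. N1 stands between them and carries no group at all. On the other molecule, C9 is the terminal carbon of the alkyne and carries a hydrogen. C2 is the internal carbon and carries a methylene group, which leads through an oxygen to a trifluoromethyl group. As drawn, from left to right, this step is a 1,3-dipolar cycloaddition of a nitrile imine to an alkyne. Partner A is `C[N-:7][N+:1]#[C:4]c1ccc(F)cc1`, which bears N1, C4 and N7, and partner B is `[CH:9]#[C:2]COC(F)(F)F`, which bears C2 and C9.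

Two bonds form, C4-C2 and N7-C9. On the left, C4-N1 and C2-C9 are drawn as triple bonds, and on the right both are drawn as ring bonds. Read across the arrow and a five-membered ring has appeared.

What could one foresee from this alone? The forecaster reasoned that pairing C4 with C2 and N7 with C9 was the less natural orientation electronically. It expected a weaker orbital match from that pairing. It also thought that the high energy of the dipole should keep the barrier within reach. For the geometry, the forecaster pictured the aryl group on C4 and the substituent on C2 getting in each other's way, while N7 should meet the bare terminal carbon C9 freely. It also thought that bonding should relieve the formal charge on N7. The forecaster concluded that N7-C9 should be the shorter contact and the further along of the two.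

Now to the saddle point itself, and to how we will describe it: charges are IAO charges and bond orders are Wiberg bond orders in the IAO basis, at B3LYP-D3(BJ)/def2-SVP. The optimised structure has 2.42 Å for C4-C2 and 2.31 Å for N7-C9 at the transition state. The forecast of 2.32 Å for C4-C2 is 0.10 Å shorter than the calculated value and counts as a hit. For the other contact, the forecast of 2.20 Å for N7-C9 is 0.11 Å shorter than the calculated value and counts as a hit.

How far has each new bond come? C4-C2 has made 16% of its change in bond order, and N7-C9 has made 16% of its change in bond order. The blind forecast that N7-C9 would be further along than C4-C2 at the transition state does not hold: N7-C9 and C4-C2 are about equally far along at the transition state. Along the path C4-C2 and N7-C9 change together. The path has a single stage, and the transition state is early. The two drawn triple bonds stand at a bond order of 2.03 for C4-N1 at the transition state and a bond order of 2.62 for C2-C9.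

Which partner gives electrons in this encounter? Partner A has given up 0.08 e of charge at the transition state, and partner B has taken up 0.08 e of charge at the transition state.

Now we can turn to energies. Energies are given in electronic energy at ωB97M-V/def2-TZVP//B3LYP-D3(BJ)/def2-SVP in the gas phase and a barrier is counted from the separated molecules, unless something else is named. The frontier orbitals of the separate partners come next: the gap from the HOMO of partner A to the LUMO of partner B at B3LYP-D3(BJ)/def2-SVP, 6.0 eV, is smaller than the gap from the HOMO of partner B to the LUMO of partner A at B3LYP-D3(BJ)/def2-SVP, 6.5 eV. What does it cost to bend each partner into shape? The electronic distortion energy of partner A at B3LYP-D3(BJ)/def2-SVP in the gas phase, 8.8 kcal/mol, is larger than that of partner B, 7.2 kcal/mol. On the other side of the ledger stands an electronic interaction energy of -15.6 kcal/mol between the two distorted partners at the transition state at B3LYP-D3(BJ)/def2-SVP in the gas phase.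

How high is the climb from the separated molecules? The calculation gives a barrier that comes to 4.8 kcal/mol in electronic energy above the separated molecules at ωB97M-V/def2-TZVP//B3LYP-D3(BJ)/def2-SVP in the gas phase. The blind forecast of 12.0 kcal/mol for the barrier in electronic energy above the separated molecules at ωB97M-V/def2-TZVP//B3LYP-D3(BJ)/def2-SVP in the gas phase lies 7.2 kcal/mol over the calculated value. The step ends with the pyrazole ring closed, at a reaction energy that comes to -117.8 kcal/mol in electronic energy between the separate, relaxed molecules of the two sides at ωB97M-V/def2-TZVP//B3LYP-D3(BJ)/def2-SVP in the gas phase.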